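A: Start with the drawing, `C[C:5](=[O:1])/[CH:8]=[C:3](/CC#N)[CH3:9]>>C/[C:5]([OH:1])=[CH:8]/[C:3](CC#N)=[CH2:9]`. On the left, C5 bears a methyl group and the carbonyl oxygen O1. C5 is joined through C8 to C3, and C3 bears a methylene group with the cyano group on it, plus the methyl carbon C9 with H9.

B: And on the right?

A: The former H9 stands on O1, C5 bears a hydroxyl group, and C9 is a methylene end on C3. So H9-O1 forms and H9-C9 breaks. C9-C3 rises to a double bond, and so does C8-C5. C3-C8 drops to a single bond, and so does C5-O1.

As drawn, from left to right, this step is a [1,5] sigmatropic shift of hydrogen from a methyl group, cis to the carbonyl group, to the oxygen of an enone or enal, giving a dienol.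

B: Where was the geometry found?

A: The saddle point and the minima on both sides were optimised at B3LYP-D3(BJ)/def2-SVP. Every other level is a single point on those structures.

B: Then how high is the barrier for moving H9 across to O1, and how far does that number differ from level to level?

A: The level is B3LYP-D3(BJ)/def2-SVP in the gas phase, the energies are given in electronic energy and a barrier is counted from the reactant at its lowest located minimum, unless something else is named. The starting figure is a 27.8 kcal/mol barrier in electronic energy above the reactant at its lowest located minimum at B3LYP-D3(BJ)/def2-SVP in the gas phase. The first single point gives a 26.1 kcal/mol barrier in electronic energy above the reactant at its lowest located minimum at PBE0-D3(BJ)/def2-SVP//B3LYP-D3(BJ)/def2-SVP in the gas phase.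

B: Next?

A: Next comes a 29.8 kcal/mol barrier in electronic energy above the reactant at its lowest located minimum at ωB97X-D/def2-SVP//B3LYP-D3(BJ)/def2-SVP in the gas phase. Then the calculation has a 30.2 kcal/mol barrier in electronic energy above the reactant at its lowest located minimum at M06-2X/6-311+G(d,p)//B3LYP-D3(BJ)/def2-SVP in the gas phase. Changing the basis set gives a 30.0 kcal/mol barrier in electronic energy above the reactant at its lowest located minimum at M06-2X/def2-TZVP//B3LYP-D3(BJ)/def2-SVP in the gas phase. The last entry is a 30.5 kcal/mol barrier in electronic energy above the reactant at its lowest located minimum at ωB97M-V/def2-TZVP//B3LYP-D3(BJ)/def2-SVP in the gas phase.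

B: Now the dienol on the right. What reaction energy goes with each level?

A: The calculation starts from an 11.4 kcal/mol reaction energy in electronic energy between the reactant and the product, each at its lowest located minimum at B3LYP-D3(BJ)/def2-SVP in the gas phase. The first single point yields a 10.9 kcal/mol reaction energy in electronic energy between the reactant and the product, each at its lowest located minimum at PBE0-D3(BJ)/def2-SVP//B3LYP-D3(BJ)/def2-SVP in the gas phase, and the next yields an 11.9 kcal/mol reaction energy in electronic energy between the reactant and the product, each at its lowest located minimum at ωB97X-D/def2-SVP//B3LYP-D3(BJ)/def2-SVP in the gas phase. After those stands an 8.8 kcal/mol reaction energy in electronic energy between the reactant and the product, each at its lowest located minimum at M06-2X/6-311+G(d,p)//B3LYP-D3(BJ)/def2-SVP in the gas phase, beside an 8.5 kcal/mol reaction energy in electronic energy between the reactant and the product, each at its lowest located minimum at M06-2X/def2-TZVP//B3LYP-D3(BJ)/def2-SVP in the gas phase. The list closes with a 10.3 kcal/mol reaction energy in electronic energy between the reactant and the product, each at its lowest located minimum at ωB97M-V/def2-TZVP//B3LYP-D3(BJ)/def2-SVP in the gas phase.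

B: Back to the barrier. Going through the levels in that order, what is each shift against the level of the geometry?

A: Taking them in turn, set against B3LYP-D3(BJ)/def2-SVP, PBE0-D3(BJ)/def2-SVP//B3LYP-D3(BJ)/def2-SVP lowers the barrier, counted from the reactant at its lowest located minimum, by 1.7 kcal/mol; both barriers are in electronic energy in the gas phase.

B: The next one?

A: Here, set against B3LYP-D3(BJ)/def2-SVP, ωB97X-D/def2-SVP//B3LYP-D3(BJ)/def2-SVP raises the barrier, counted from the reactant at its lowest located minimum, by 2.0 kcal/mol; both barriers are in electronic energy in the gas phase.

B: And the two entries with the shared name?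

A: For the first of them, set against B3LYP-D3(BJ)/def2-SVP, M06-2X/6-311+G(d,p)//B3LYP-D3(BJ)/def2-SVP raises the barrier, counted from the reactant at its lowest located minimum, by 2.4 kcal/mol; both barriers are in electronic energy in the gas phase. For the second, set against B3LYP-D3(BJ)/def2-SVP, M06-2X/def2-TZVP//B3LYP-D3(BJ)/def2-SVP raises the barrier, counted from the reactant at its lowest located minimum, by 2.2 kcal/mol; both barriers are in electronic energy in the gas phase.

B: That leaves one.

A: To close the series, set against B3LYP-D3(BJ)/def2-SVP, ωB97M-V/def2-TZVP//B3LYP-D3(BJ)/def2-SVP raises the barrier, counted from the reactant at its lowest located minimum, by 2.7 kcal/mol; both barriers are in electronic energy in the gas phase.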